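On the board we have one azide, `CC(C)[N:5]=[N+:1]=[N-:3]`, and two alkenes, `[CH2:9]=[C:4](C)C(C)=O` and `[CH2:9]=[C:4](C)CC`. Both alkenes have a methylene end, C9, and a carbon, C4, that carries a methyl group. Beside that methyl group, C4 carries an acetyl group in one member and an ethyl group in the other. The azide has its isopropyl group on N5, and N3 stands at the open end. We write the acetyl member out with its labels: `CC(C)[N:5]=[N+:1]=[N-:3].CC(=O)[C:4](C)=[CH2:9]>>CC(=O)[C@:4]1(C)[N:5](C(C)C)[N:1]=[N:3][CH2:9]1`. Two bonds form, N5-C4 and N3-C9, and a ring of five atoms closes. The group we vary sits on C4, an atom that gains a bond.

Before any numbers, we take up a blind forecast made from the structures. The forecaster reasoned that the acetyl carbonyl would conjugate with the double bond and would pull the alkene's empty orbital down. The forecaster expected this orbital to concentrate on C9, the carbon N3 would attack. The forecaster thought the ethyl group would raise that orbital slightly and would give N3 no such help. The forecaster expected the acetyl member to have the lower barrier. The forecaster reasoned that one ketone should give no dramatic activation, since the azide would not be a strongly nucleophilic dipole.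

Unless something else is named, an energy here is an electronic energy at ωB97M-V/def2-TZVP on geometries from B3LYP-D3(BJ)/def2-SVP in the gas phase and a barrier is counted from the separated molecules. The blind forecast that the acetyl member would have the lower barrier holds: the barrier in electronic energy above the separated molecules at ωB97M-V/def2-TZVP//B3LYP-D3(BJ)/def2-SVP in the gas phase for the acetyl member, 17.1 kcal/mol, is lower than that for the ethyl member, 21.0 kcal/mol. Turning to the size of the gap, the blind forecast of 3.0 kcal/mol for the gap by which the acetyl member would lie below the other, both barriers taken in electronic energy above the separated molecules at ωB97M-V/def2-TZVP//B3LYP-D3(BJ)/def2-SVP in the gas phase, came out 0.9 kcal/mol too small, which counts as a hit. In the calculation, the barrier in electronic energy above the separated molecules at ωB97M-V/def2-TZVP//B3LYP-D3(BJ)/def2-SVP in the gas phase of the acetyl member lies 3.9 kcal/mol below that of the ethyl member. We can hold beside it the barriers at the method of the geometries, where the barrier in electronic energy above the separated molecules at B3LYP-D3(BJ)/def2-SVP in the gas phase for the ethyl member, 14.4 kcal/mol, is higher than that for the acetyl member, 10.4 kcal/mol.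

Now we go to the saddle point of each member, where the reacting atoms form a ring of five atoms and the acetyl carbonyl is s-trans. The group we changed stands on C4. The bond to ask about next is N5-C4. The bond orders are of Wiberg's kind, in the IAO basis, at B3LYP-D3(BJ)/def2-SVP. The two members are about the same in the N5-C4 distance and the mean share of their change in bond order that the two forming bonds have made, all at the transition state. The next bond to ask about is N3-C9, at the methylene end. N3-C9 at the transition state of the ethyl member, 2.12 Å, is longer than that bond at the transition state of the acetyl member, 2.05 Å. Inside the acetyl member, N3-C9 at the transition state of the acetyl member, 2.05 Å, is shorter than N5-C4, 2.17 Å, and inside the ethyl member, N5-C4 at the transition state of the ethyl member, 2.19 Å, is longer than N3-C9, 2.12 Å. The transition state is early in both members.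

How evenly do the two forming bonds change? The synchronicity at the transition state of the acetyl member, 0.83, is smaller than that at the transition state of the ethyl member, 0.89. The step ends in the rings `CC(=O)[C@@]1(C)CN=NN1C(C)C` and `CC[C@]1(C)CN=NN1C(C)C`, and the reaction energy in electronic energy between the separate, relaxed molecules of the two sides at ωB97M-V/def2-TZVP//B3LYP-D3(BJ)/def2-SVP in the gas phase for the acetyl member, -27.7 kcal/mol, is higher than that for the ethyl member, -29.0 kcal/mol.

And the N3-C9 distance at the transition state: does it go along with the barrier?

In this pair the lower barrier in electronic energy above the separated molecules at ωB97M-V/def2-TZVP//B3LYP-D3(BJ)/def2-SVP in the gas phase goes with the shorter N3-C9 distance at the transition state.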